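How much does the barrier of this step change when I pick another level of theory?

Let us begin with the drawing: `CC(C)C[C:9]#[N+:8][N-:2][C:6](C1CC1)=[O:1]>>CC(C)C[c:9]1[n:8][n:2][c:6](C2CC2)[o:1]1`. On the left, C9 carries an isobutyl group through its methylene end and is triple-bonded to N8, which bears a formal plus charge. N8 is joined to N2, which bears a formal minus charge, and N2 is joined to C6. C6 carries a cyclopropyl ring and is double-bonded to O1. Follow the chain and you meet five atoms: C9, N8, N2, C6 and O1. The bond C9-O1 forms and joins the two ends, and a five-membered ring closes. The isobutyl group and the cyclopropyl ring both stay where they are, on the two ring carbons. In the drawn product, C9-N8 drops to a double bond, C6-O1 drops to a single bond and N2-C6 rises to a double bond. The step drawn here, read from left to right, is a ring closure of an N-acyl nitrile imine to a 1,3,4-oxadiazole.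

The saddle point and the minima on both sides were optimised at B3LYP-D3(BJ)/def2-SVP, and each further level is a single point on those structures. That leaves three questions for you. How high is the barrier at the level of the optimisation? What does each single point give? How far does each of them stand from the starting value?

Here the level is B3LYP-D3(BJ)/def2-SVP in the gas phase, energies are told in electronic energy and a barrier is measured from the reactant at its lowest located minimum, save where something else is named. Our starting value is a barrier of 9.3 kcal/mol in electronic energy above the reactant at its lowest located minimum at B3LYP-D3(BJ)/def2-SVP in the gas phase.

Now take the single points, one basis set after another within a functional. The first of them gives a barrier of 10.3 kcal/mol in electronic energy above the reactant at its lowest located minimum at M06-2X/6-31G(d)//B3LYP-D3(BJ)/def2-SVP in the gas phase. With a second basis set on that functional, the calculation has a barrier of 10.7 kcal/mol in electronic energy above the reactant at its lowest located minimum at M06-2X/def2-TZVP//B3LYP-D3(BJ)/def2-SVP in the gas phase. A different functional then completes the series, with a barrier of 8.7 kcal/mol in electronic energy above the reactant at its lowest located minimum at ωB97X-D/def2-TZVP//B3LYP-D3(BJ)/def2-SVP in the gas phase.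

Now the whole step, from the reactant to the product, in the same order. We start from a reaction energy that comes to -27.4 kcal/mol in electronic energy between the reactant and the product, each at its lowest located minimum at B3LYP-D3(BJ)/def2-SVP in the gas phase. The first single point yields a reaction energy that comes to -35.6 kcal/mol in electronic energy between the reactant and the product, each at its lowest located minimum at M06-2X/6-31G(d)//B3LYP-D3(BJ)/def2-SVP in the gas phase. The second has a reaction energy that comes to -32.8 kcal/mol in electronic energy between the reactant and the product, each at its lowest located minimum at M06-2X/def2-TZVP//B3LYP-D3(BJ)/def2-SVP in the gas phase. The third gives a reaction energy that comes to -33.9 kcal/mol in electronic energy between the reactant and the product, each at its lowest located minimum at ωB97X-D/def2-TZVP//B3LYP-D3(BJ)/def2-SVP in the gas phase.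

That brings us back to your question, with the barriers set side by side, one level at a time. Set against B3LYP-D3(BJ)/def2-SVP, M06-2X/6-31G(d)//B3LYP-D3(BJ)/def2-SVP moves the barrier, counted from the reactant at its lowest located minimum, by 1.0 kcal/mol: the two values count as about the same; both barriers are in electronic energy in the gas phase. Set against B3LYP-D3(BJ)/def2-SVP, M06-2X/def2-TZVP//B3LYP-D3(BJ)/def2-SVP raises the barrier, counted from the reactant at its lowest located minimum, by 1.4 kcal/mol; both barriers are in electronic energy in the gas phase. Set against B3LYP-D3(BJ)/def2-SVP, ωB97X-D/def2-TZVP//B3LYP-D3(BJ)/def2-SVP moves the barrier, counted from the reactant at its lowest located minimum, by 0.6 kcal/mol: the two values count as about the same; both barriers are in electronic energy in the gas phase.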